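Bonds to make and break, by atom label, read straight off `C/[N+:4]([CH2-:6])=[CH:2]/C#N.C[C:1](C)=[CH2:3]>>C[N:4]1[CH2:6][C:1](C)(C)[CH2:3][C@@H:2]1C#N`.

As drawn, from left to right, this step is a 1,3-dipolar cycloaddition of an azomethine ylide to an alkene.

Two bonds form: C2-C3 and C6-C1. C3-C1 is the double bond of the alkene, and it drops to a single bond, as does the C2-N4 double bond of the ylide. The ylide `[CH2-:6]/[N+:4](C)=[CH:2]\C#N` is a chain of three reacting atoms: C2, N4 and C6. N4 stands in the middle with a formal positive charge, a methyl group and a double bond to C2. C2 carries one hydrogen and the cyano group. C6 is a methylene carbon with the formal negative charge, joined to N4 by a single bond. The alkene `[CH2:3]=[C:1](C)C` is isobutene: C1 carries two methyl groups, and C3 is its methylene end. New in the product `C[N:4]1[CH2:6][C:1](C)(C)[CH2:3][C@@H:2]1C#N` is a five-membered ring of N4, C6, C1, C3 and C2, with both formal charges gone. N4 is now a neutral amine nitrogen bearing its methyl group, C1 is a quaternary carbon with its two methyl groups, and C2 is a stereocentre, drawn with one configuration, holding the cyano group and its hydrogen.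

B3LYP-D3(BJ)/def2-SVP for energies, geometries and harmonic frequencies alike, ideal gases at 298.15 K and 1 atm each; in this class two molecules meet at the saddle point, and barriers count from the separated molecules. The Gibbs free energy of activation is the electronic barrier plus the changes in zero-point energy and thermal enthalpy, plus the entropy term, which is minus the temperature times the change in entropy. This step's barrier is 2.9 kcal/mol in electronic energy and 18.2 kcal/mol in free energy: a correction of +15.3 kcal/mol. The entropy term alone comes to +14.3 kcal/mol: at the saddle point two molecules move as one unit, and free motion has turned into vibration. In the 62 steps counted for this class the median correction is +14.4 kcal/mol, four in five from +13.5 kcal/mol to +15.2 kcal/mol; this step's correction lies over that range. On a further step of the class add 14.4 kcal/mol to the electronic barrier and keep a margin of 0.9 kcal/mol: that held in at least four of five counted steps. Checked on this step itself: 17.3 kcal/mol from the rule, 18.2 kcal/mol from the calculation, a distance of 0.9 kcal/mol, inside the margin; the margin is the greater distance from the median to an end of the range, so a step past the end nearer the median may still fall inside it.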